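Start with what is drawn. The reactant `[H]/N=C1\[C-:3](C)[C@@H:7](O)[N+:2]1=[O:4]` is a four-membered ring. Going round it, there is an imine carbon, then C3, which carries a methyl group and a formal negative charge, then C7, which carries a hydroxyl group and a hydrogen, then N2, which carries a formal positive charge and is doubly bonded to O4. The product `[H]/N=C(\[C:3](C)=[CH:7]/O)[N:2]=[O:4]` is an open chain. To get there C7-N2 breaks, and C3-C7 rises to a double bond. What was the ring nitrogen ends as a neutral nitroso group on the imine carbon, and C7 ends as the hydroxyl-bearing end of an enol.

How hard should this be? The forecaster reasoned that the two formal charges could only cancel by opening the ring. It pictured the carbanion at C3 pushing electrons toward C7 while N2 would take up the electrons of the stretching bond. It also expected the release of the small ring and the hydroxyl group on C7 to help the opening along. From this the forecaster concluded that the barrier would be low. It expected a saddle point with the breaking bond stretched but still partly intact.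

Now the geometry. The optimised ring begins with C7-N2 measuring 1.52 Å at the reactant end of the path, and at the top of the path the calculation finds C7-N2 measuring 1.95 Å at the transition state. On that distance: the forecast of 1.95 Å for C7-N2 is exactly the calculated value and counts as a hit.

How far has the bond gone in electronic terms? A word on definitions: by bond order is meant the Wiberg bond order in the IAO basis, by charge the IAO charge, at B3LYP-D3(BJ)/def2-SVP. The stretched contact keeps a bond order of 0.43 for C7-N2 at the transition state, and C7-N2 has covered 49% of the way to its product bond order. Its neighbours respond, with a bond order of 1.19 for C3-C7 and a bond order of 1.70 for N2-O4. Along the whole opening the path has a single stage, and the transition state is central.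

What does the nitrogen feel on the way? The computed picture has N2 with a charge of 0.25 e at the reactant end of the path and then N2 with a charge of 0.14 e at the transition state.

That leaves the energies, and for these barriers are counted from the minimum at the reactant end of the path; unless something else is named they are given in electronic energy, in the gas phase, at ωB97M-V/def2-TZVP//B3LYP-D3(BJ)/def2-SVP. Opening the ring costs a 10.7 kcal/mol barrier in electronic energy above the minimum at the reactant end of the path at ωB97M-V/def2-TZVP//B3LYP-D3(BJ)/def2-SVP in the gas phase. The open chain is reached with a -27.7 kcal/mol reaction energy in electronic energy between the minima at the two ends of the path at ωB97M-V/def2-TZVP//B3LYP-D3(BJ)/def2-SVP in the gas phase. The blind forecast of 10.0 kcal/mol for the barrier in electronic energy above the minimum at the reactant end of the path at ωB97M-V/def2-TZVP//B3LYP-D3(BJ)/def2-SVP in the gas phase lies 0.7 kcal/mol under the calculated value and counts as a hit.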